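Two bonds have to change in `[Cl:7][c:8]1c2nc(-c3c(F)cccc3F)n(c2ccc1)Cc1c(cccc1F)F.c1cccc[c:4]1[O-:2]>>c1(F)cccc(c1Cn1c(-c2c(cccc2F)F)nc2[c:8]([O:2][c:4]3ccccc3)cccc21)F.[Cl-:7]`: C8-O2 forms and C8-Cl7 breaks. The step is an attack by an anionic nucleophile at a halogen-bearing aromatic carbon. On the left, O2 carries the formal negative charge of the phenoxide, and Cl7 is bonded to C8 in the benzene ring of the substrate. On the right, O2 is bonded to both C8 and C4, and Cl7 stands alone as an anion.

Before any barrier is quoted, a sceptic asks what the word refers to. Which kind of energy is meant? Counted from which zero? How far apart do the answers lie for this one saddle point?

One convention has to be fixed: gas-phase electronic energy is meant, measured from the isolated molecules, except where stated. Energies and structures come from a neural network potential, OrbMol v2. On that convention the calculation assigns the saddle point an 8.9 kcal/mol barrier in electronic energy above the separate molecules. The path was followed from a single initial conformer.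

What does the step look like once vibrations enter, as free energy? In the treatment of low modes after Grimme, the entropy of each vibration lies between that of a harmonic oscillator and that of a free rotor, the softer the vibration the closer to the rotor, while zero-point energy and enthalpy stay harmonic. On the scale of free energy (298 K and 1 atm, low modes after Grimme), the barrier counted from the separated molecules lies 13.5 kcal/mol higher than in electronic energy. The saddle point then has a 22.4 kcal/mol barrier in free energy above the separated molecules.

Does the count itself deserve the same suspicion? Two partners allow two zeros: the molecules apart, or the substrate and the phenoxide held as one pair. How far apart are those zeros? From the complex of the two partners the electronic barrier is 19.8 kcal/mol higher than from the isolated molecules. The second zero gives the saddle point a 28.7 kcal/mol barrier in electronic energy above the partners' complex. In free energy, the same zero gives a 28.8 kcal/mol barrier in free energy above the complex of both partners.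

What remains to be known is how the two sides compare. The step has a -16.3 kcal/mol reaction energy in electronic energy between the minima at either end, with the products together as one complex (a count from the complex of the reactants, not from the separate molecules). The potential was fitted to ωB97M-V with def2-TZVPD. To agree with DFT on like steps, the energy of the saddle point was lowered by three tenths of a kcal/mol.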